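Student: How high is the barrier of this step, and does the number depend on the level of theory?

Tutor: Begin with the bonds that have to break in `C[c:9]1[n:1][n:6][n:4](-c2ccccc2[N+](=O)[O-])[n:2]1>>C[C:9]#[N+:2][N-:4]c1ccccc1[N+](=O)[O-].[N:1]#[N:6]`: C9-N1 and N4-N6. Nothing new forms between atoms that were apart, yet C9-N2 and N6-N1 are drawn differently on the two sides. Let us read the structures slowly. The reactant is a five-membered ring running through C9, N1, N6, N4 and N2, and closed by the bond from N2 back to C9. A methyl group stands on C9, and a phenyl ring bearing a nitro group stands on N4. With C9-N1 and N4-N6 broken, N1 and N6 leave as dinitrogen, and N6-N1 is drawn as its triple bond. The atoms left behind form a chain: C9 is joined to N2 by a triple bond and N2 is joined to N4, with a formal plus charge on N2 and a formal minus charge on N4. The step drawn here, read from left to right, is a loss of dinitrogen from a 2,5-disubstituted tetrazole to a nitrile imine.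

The saddle point and the minima on both sides were optimised at B3LYP-D3(BJ)/def2-SVP. The levels B3LYP/def2-SVP and PBE0-D3(BJ)/def2-SVP enter as single points on those geometries. That leaves two questions for you. How high does the saddle point lie above the tetrazole? And how far does that number differ from one level to the next?

One convention before any energy: unless something else is named, an energy here is an electronic energy at B3LYP-D3(BJ)/def2-SVP in the gas phase, and a barrier is counted from the reactant at its lowest located minimum.

Take the shifts before the barriers, beginning with the level whose name stands closest to that of the geometry's own level. Going from B3LYP-D3(BJ)/def2-SVP to B3LYP/def2-SVP//B3LYP-D3(BJ)/def2-SVP, in electronic energy in the gas phase, moves the barrier, counted from the reactant at its lowest located minimum, by 0.3 kcal/mol, which counts as about the same. Now the remaining level. Going from B3LYP-D3(BJ)/def2-SVP to PBE0-D3(BJ)/def2-SVP//B3LYP-D3(BJ)/def2-SVP, in electronic energy in the gas phase, raises the barrier, counted from the reactant at its lowest located minimum, by 8.4 kcal/mol.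

For the height of the saddle point itself, on the geometries optimised at B3LYP-D3(BJ)/def2-SVP, the saddle point's and those of the minima on both sides, the barrier in electronic energy above the reactant at its lowest located minimum in the gas phase comes to 33.7 kcal/mol at B3LYP-D3(BJ)/def2-SVP, 34.0 kcal/mol at B3LYP/def2-SVP and 42.1 kcal/mol at PBE0-D3(BJ)/def2-SVP.

Your question can also be put to the two ends of the step: the tetrazole on one side, the nitrile imine and dinitrogen on the other. What separates them? The calculation has a 13.7 kcal/mol reaction energy in electronic energy between the separate, relaxed molecules of the two sides at B3LYP-D3(BJ)/def2-SVP in the gas phase. Beside that entry stands a 10.4 kcal/mol reaction energy in electronic energy between the separate, relaxed molecules of the two sides at B3LYP/def2-SVP//B3LYP-D3(BJ)/def2-SVP in the gas phase. The last entry for this step is a 23.3 kcal/mol reaction energy in electronic energy between the separate, relaxed molecules of the two sides at PBE0-D3(BJ)/def2-SVP//B3LYP-D3(BJ)/def2-SVP in the gas phase.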